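Question: what barrier and what reaction energy does each of five levels give for `C=C[N:3]=[N+:7]=[N-:9].CC(=O)c1ccc([C:4]#[CH:6])cc1>>C=C[n:3]1[n:7][n:9][cH:6][c:4]1-c1ccc(C(C)=O)cc1`?

Two bonds have to be made, N3-C4 and N9-C6, and the drawing shows none that breaks outright. N3 is the azide nitrogen that carries the vinyl group. C4 is the alkyne carbon that carries the benzene ring with the acetyl group, and C6 is the alkyne carbon with the hydrogen. In the product `C=C[n:3]1[n:7][n:9][cH:6][c:4]1-c1ccc(C(C)=O)cc1` these atoms stand in a five-membered ring of N3, N7, N9, C6 and C4, with the vinyl group on N3 and the benzene ring on C4. C4-C6 is a triple bond in the alkyne and a ring bond in the product, and N7-N9 is a ring bond there too.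

As drawn, from left to right, this step is a 1,3-dipolar cycloaddition of an azide to an alkyne.

The saddle point and the minima on both sides were optimised at B3LYP-D3(BJ)/def2-SVP, and each further level is a single point on those structures. How high is the barrier at the level of the geometries? How large is the reaction energy there? What does each further level give for these two numbers, and how far does its barrier stand from that first value?

Here the level is B3LYP-D3(BJ)/def2-SVP in the gas phase, energies are told in electronic energy and a barrier is measured from the separated molecules, save where something else is named. For the climb to the saddle point, the calculation gives a barrier of 13.4 kcal/mol above the separated molecules, in electronic energy at B3LYP-D3(BJ)/def2-SVP in the gas phase. Over the whole step it has a reaction energy that comes to -70.0 kcal/mol between the separate, relaxed molecules of the two sides, in electronic energy at B3LYP-D3(BJ)/def2-SVP in the gas phase.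

The basis set is the first thing to change, with the functional of the geometries kept. This single point yields a barrier of 12.0 kcal/mol above the separated molecules, in electronic energy at B3LYP-D3(BJ)/6-31G(d)//B3LYP-D3(BJ)/def2-SVP in the gas phase. Over the whole step it yields a reaction energy that comes to -72.3 kcal/mol between the separate, relaxed molecules of the two sides, in electronic energy at B3LYP-D3(BJ)/6-31G(d)//B3LYP-D3(BJ)/def2-SVP in the gas phase. In electronic energy in the gas phase, the change from B3LYP-D3(BJ)/def2-SVP to B3LYP-D3(BJ)/6-31G(d)//B3LYP-D3(BJ)/def2-SVP lowers the barrier, counted from the separated molecules, by 1.4 kcal/mol.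

The three remaining levels share one basis set, so they can be taken one functional after another. What does PBE0-D3(BJ)/def2-TZVP give? Its single point comes out with a barrier of 16.3 kcal/mol above the separated molecules, in electronic energy at PBE0-D3(BJ)/def2-TZVP//B3LYP-D3(BJ)/def2-SVP in the gas phase. For the whole step there stands a reaction energy that comes to -73.6 kcal/mol between the separate, relaxed molecules of the two sides, in electronic energy at PBE0-D3(BJ)/def2-TZVP//B3LYP-D3(BJ)/def2-SVP in the gas phase. In electronic energy in the gas phase, the change from B3LYP-D3(BJ)/def2-SVP to PBE0-D3(BJ)/def2-TZVP//B3LYP-D3(BJ)/def2-SVP raises the barrier, counted from the separated molecules, by 2.9 kcal/mol.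

What does ωB97M-V/def2-TZVP give? Its single point comes out with a barrier of 19.8 kcal/mol above the separated molecules, in electronic energy at ωB97M-V/def2-TZVP//B3LYP-D3(BJ)/def2-SVP in the gas phase. For the whole step there stands a reaction energy that comes to -70.7 kcal/mol between the separate, relaxed molecules of the two sides, in electronic energy at ωB97M-V/def2-TZVP//B3LYP-D3(BJ)/def2-SVP in the gas phase. In electronic energy in the gas phase, the change from B3LYP-D3(BJ)/def2-SVP to ωB97M-V/def2-TZVP//B3LYP-D3(BJ)/def2-SVP raises the barrier, counted from the separated molecules, by 6.4 kcal/mol.

And M06-2X/def2-TZVP, the last of the three? Its single point comes out with a barrier of 22.4 kcal/mol above the separated molecules, in electronic energy at M06-2X/def2-TZVP//B3LYP-D3(BJ)/def2-SVP in the gas phase. For the whole step there stands a reaction energy that comes to -67.3 kcal/mol between the separate, relaxed molecules of the two sides, in electronic energy at M06-2X/def2-TZVP//B3LYP-D3(BJ)/def2-SVP in the gas phase. In electronic energy in the gas phase, the change from B3LYP-D3(BJ)/def2-SVP to M06-2X/def2-TZVP//B3LYP-D3(BJ)/def2-SVP raises the barrier, counted from the separated molecules, by 9.0 kcal/mol.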